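What the forecaster could see were the structures, the bonds that change, the level and the medium. No number of the calculation reached it. The reaction before it was `C[CH:7](C)[C:2](=O)[C:8](C)(C)[CH:3]=O>>C[C:8](C)=[C:2]=O.C[CH:7](C)[CH:3]=O`.

Which atoms take part? C2 is the ketone carbon. It carries C7, the central carbon of an isopropyl group, and C8, which bears two methyl groups and the aldehyde carbon C3. Across the arrow, C7-C3 forms, C8-C3 breaks and C7-C2 breaks, while C8-C2 rises to a double bond. The aldehyde carbon C3 exchanges C8 for C7, and two molecules leave the step: `CC(C)=C=O` and `CC(C)C=O`.

How should such a step run? The forecaster pictured a single move in which C7 would pass from C2 to C3. It expected C7, C2, C8 and C3 to form a ring of four atoms at the transition state.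

What should that move cost? The forecaster judged a four-centre transfer of this kind to be costly. It reasoned that the migrating group would have to bridge two carbons at once. It argued that the step would trade two carbon-carbon single bonds for one single bond plus a cumulated double bond, and it expected a clearly endothermic reaction. The forecaster thought that the two methyl groups on C8 would help somewhat, and it expected the isopropyl group to be a reasonable migrating group. The forecaster reasoned that polar assistance would be missing, and it guessed a figure for the barrier.

What should the transition state look like? The forecaster reasoned that an endothermic step with strong bonds breaking should give a transition state nearer the products than the reactant. It expected C7-C2 to be well stretched, and it guessed a length for that bond. It expected C8-C3 to be substantially broken as well, and it guessed a length there too. It expected C7-C3 to be partly formed and the cumulated character at C2 and C8 to be largely developed. The forecaster concluded that the transition state would be late.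

Now the energies of the step. For these, the level is M06-2X/def2-TZVP//B3LYP-D3(BJ)/def2-SVP in the gas phase and the energies are given in electronic energy, unless something else is named; a barrier is counted from the minimum at the reactant end of the path. The step carries a reaction energy of 23.3 kcal/mol in electronic energy between the minima at the two ends of the path at M06-2X/def2-TZVP//B3LYP-D3(BJ)/def2-SVP in the gas phase. The climb comes out as a barrier of 85.4 kcal/mol in electronic energy above the minimum at the reactant end of the path at M06-2X/def2-TZVP//B3LYP-D3(BJ)/def2-SVP in the gas phase. The blind forecast of 58.0 kcal/mol for the barrier in electronic energy above the minimum at the reactant end of the path at M06-2X/def2-TZVP//B3LYP-D3(BJ)/def2-SVP in the gas phase came out 27.4 kcal/mol too low.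

How long is the bond that C7 leaves? The optimised structure has a C7-C2 distance of 1.53 Å at the reactant end of the path and a C7-C2 distance of 2.43 Å at the transition state. The forecast of 2.15 Å for C7-C2 came out 0.28 Å too short.

And the other bond that breaks? Here the calculation has a C8-C3 distance of 1.52 Å at the reactant end of the path and a C8-C3 distance of 1.66 Å at the transition state. The forecast of 2.05 Å for C8-C3 came out 0.39 Å too long.

What of the new bond between C7 and C3? The path runs from a C7-C3 distance of 1.95 Å at the transition state to a C7-C3 distance of 1.52 Å at the product end of the path.

How does charge sit on the carbons that lose a partner? Here by bond order is meant the Wiberg bond order in the IAO basis, by charge the IAO charge, at B3LYP-D3(BJ)/def2-SVP. The ketone carbon appears as C2 with a charge of 0.38 e at the reactant end of the path and C2 with a charge of 0.51 e at the transition state. The migrating carbon appears as C7 with a charge of -0.12 e at the reactant end of the path and C7 with a charge of -0.20 e at the transition state.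

How far has each bond come at the saddle point? The two bonds that break show a C7-C2 bond order of 0.18 and a C8-C3 bond order of 0.72. Beside them stand a C7-C3 bond order of 0.55 and a C8-C2 bond order of 1.12. By that measure, the cumulated character at C2 and C8 is less developed than the forecaster expected. C7-C2 stands at 81% of its change in bond order, and C8-C3 stands at 25% of its change in bond order. C7-C3 stands at 56% of its change in bond order. At the transition state, C8-C3 is less advanced than C7-C2, and at the transition state, C7-C3 is further along than C8-C3. The path runs in one stage. On average the three forming and breaking bonds stand at 54% of their change in bond order at the transition state. The blind forecast that the transition state would be late does not hold: this is a central transition state.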